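Which molecule hands charge to the other as this ring closes? I write the step down: `O=C(C(F)(F)F)/[CH:1]=[S+:8]/[O-:2].C[C:5](C)=[CH:7]CC#N>>C[C:5]1(C)[O:2][S:8][C@H:1](C(=O)C(F)(F)F)[C@H:7]1CC#N`. As drawn, from left to right, this step is a 1,3-dipolar cycloaddition of a sulfine (a thiocarbonyl oxide) to an alkene. This sulfine has two forms, and this step starts from the one with the larger group on carbon across from the oxygen; its barrier and reaction energy count from that form alone. I name the molecules now: partner A is `O=C(/[CH:1]=[S+:8]/[O-:2])C(F)(F)F`, which bears C1, O2 and S8, and partner B is `C[C:5](C)=[CH:7]CC#N`, which bears C5 and C7.

I read the bonds off the drawing. Two bonds form, C1-C7 and O2-C5. C1-S8 drops to a single bond, and C7-C5 drops to a single bond. C1 carries one hydrogen and the carbonyl group with its trifluoromethyl group. C5 carries two methyl groups. C7 carries one hydrogen and the cyanomethyl group. S8 is bonded to O2 and C1 on both sides of the arrow, so it stays in the new ring. The product ring has five members: C1, C7, C5, O2 and S8.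

I have my questions. How long are the new bonds at the saddle point? How far has each come? Which way does charge run? How high is the barrier?

I go to the saddle point. There the reacting atoms form a ring of five atoms; the approach is exo, and the carbonyl group on C1 is s-trans to the C1-S8 bond. The optimised structure has 2.23 Å for C1-C7 and 2.26 Å for O2-C5 at the transition state. I set beside them C1-C7 measuring 1.55 Å at the product end of the path and O2-C5 measuring 1.45 Å.

Lengths alone leave me short of a measure of progress. The charges are IAO charges and the bond orders are of Wiberg's kind, in the IAO basis, at B3LYP-D3(BJ)/def2-SVP. The saddle point carries a bond order of 0.36 for C1-C7 at the transition state and a bond order of 0.26 for O2-C5. C1-C7 stands at 37% of its change in bond order, and O2-C5 stands at 28% of its change in bond order. The two forming bonds have made 33% of their change in bond order on average, with a synchronicity of 0.86 at the transition state. Of the bonds already drawn, I note a bond order of 1.25 for C1-S8 at the transition state, a bond order of 1.43 for C7-C5 and a bond order of 1.17 for S8-O2. Where does this point lie on the path? The transition state is early, and along the path the bonds change in one stage.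

Now the direction of charge. I look at the frontier orbitals: the gap from the HOMO of partner A to the LUMO of partner B at B3LYP-D3(BJ)/def2-SVP, 8.1 eV, is larger than the gap from the HOMO of partner B to the LUMO of partner A at B3LYP-D3(BJ)/def2-SVP, 3.1 eV. Then I count the charge itself. Partner B has given up 0.22 e of charge at the transition state, and partner A has taken up 0.22 e of charge at the transition state.

Last comes the energy. Unless the sentence names something else, read every energy as free energy (low modes after Grimme, 1 M) at PBE0-D3(BJ)/def2-TZVP on geometries from B3LYP-D3(BJ)/def2-SVP in the gas phase and every barrier as measured from the complex of the two partners. The calculation gives a 19.5 kcal/mol barrier at PBE0-D3(BJ)/def2-TZVP//B3LYP-D3(BJ)/def2-SVP in the gas phase, in free energy (low modes after Grimme, 1 M), above the complex of the two partners. Where does the step end? It ends at a -22.7 kcal/mol reaction energy at PBE0-D3(BJ)/def2-TZVP//B3LYP-D3(BJ)/def2-SVP in the gas phase, in free energy (low modes after Grimme, 1 M), between the minima at the two ends of the path.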